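Which bonds have to be made and broken between the labelled atoms of `CC[N+:8](=[CH2:2])[C-:4](C#N)[C:6](C(C)(C)C)=[O:1]>>CC[N:8]1[CH2:2][O:1][C:6](C(C)(C)C)=[C:4]1C#N`?

As drawn, from left to right, this step is a ring closure of an acyl azomethine ylide to a 4-oxazoline.

C2-O1 is the one bond to be made. None of the drawn bonds breaks outright.

What sits at the reacting atoms of the reactant? N8 bears the formal positive charge, an ethyl group and a double bond to the methylene carbon C2. C4, bonded to N8, bears the formal negative charge and the cyano group, and its third bond runs to C6. C6 bears the tert-butyl group and a double bond to O1.

Which drawn bonds change their order? C6-O1 drops to a single bond, and N8-C2 drops to a single bond as well. C4-C6 rises to a double bond.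

What does the product look like? In `CC[N:8]1[CH2:2][O:1][C:6](C(C)(C)C)=[C:4]1C#N`, N8, C2, O1, C6 and C4 make up a five-membered ring, and both formal charges are gone.

A barrier is counted from the reactant at its lowest located minimum; the level is B3LYP-D3(BJ)/def2-SVP throughout, and the kind of energy is electronic; every structure stays as optimised in the gas phase; a solvent model changes the energy alone.

This step's barrier is 7.6 kcal/mol in a conductor-like polarizable continuum model of acetonitrile and 7.1 kcal/mol in the SMD (solvation model based on density) continuum model of acetonitrile; the shift with the change of model is -0.5 kcal/mol.

With 55 steps of this class counted, a median shift of -0.5 kcal/mol is found, and a span of -0.7 kcal/mol to -0.4 kcal/mol for eight of ten; this step, itself counted, lies within that span.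

Where a further step of this class comes in, the class's rule gives that step's barrier in the SMD model of acetonitrile as the one in the conductor-like model of acetonitrile less 0.5 kcal/mol, plus or minus 0.2 kcal/mol (so far does the span reach from its median); the margin is on the shift alone, not on how true either model is.

Put to this step, the rule gives 7.6 kcal/mol less 0.5 kcal/mol, or 7.1 kcal/mol: to the tenth the barrier computed in the SMD model of acetonitrile; the barrier in the conductor-like model of acetonitrile, left as it is, lies 0.5 kcal/mol from the value computed in the SMD model of acetonitrile.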